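Two groups stand next to the reacting atoms of `c1ccc([N+:6](=[CH2:4])[O-:1])cc1.O=C1OC[CH:3]=[CH:8]1>>O=C1OC[C@H:3]2[O:1][N:6](c3ccccc3)[CH2:4][C@@H:8]12`: a phenyl ring on N6 and, on C8, the carbonyl carbon of a cyclic ester. As drawn, from left to right, this step is a 1,3-dipolar cycloaddition of a nitrone to an alkene. The left side holds two separate molecules. The nitrone `[CH2:4]=[N+:6]([O-:1])c1ccccc1` has a chain of three atoms: C4 is a methylene end, double-bonded to N6, which carries a formal positive charge, and O1, singly bonded to N6, carries a formal negative charge. The alkene `O=C1[CH:8]=[CH:3]CO1` is a ring of five atoms, in which C3 and C8 are joined by a double bond and each bears one hydrogen. From C8 the ring runs through the carbonyl carbon, the ring oxygen and a methylene carbon to C3. The right side holds one molecule, `O=C1OC[C@H:3]2[O:1][N:6](c3ccccc3)[CH2:4][C@@H:8]12`, in which two rings of five atoms share C3 and C8. Two bonds form, C4-C8 and O1-C3, and the new ring consists of O1, N6, C4, C8 and C3. C4-N6 drops to a single bond, and C8-C3 drops to a single bond. In the product, N6 has three single bonds, to O1, to C4 and to the phenyl ring, and neither N6 nor O1 carries a formal charge. C8 is bonded to C3, C4, the carbonyl carbon and its hydrogen; C3 is bonded to O1, C8, the methylene carbon and its hydrogen. Both are stereocentres, each with its configuration specified in the drawn product. By reaction energy is meant the difference between the separate, relaxed molecules of the two sides; the comparison is of electronic energies in the gas phase; the geometries come from B3LYP-D3(BJ)/def2-SVP and stay the same at both levels. From B3LYP/def2-SVP to B3LYP-D3(BJ)/def2-SVP this step's reaction energy goes from -26.1 kcal/mol to -35.2 kcal/mol, a shift of -9.1 kcal/mol. Among the 482 steps counted for this class, the shift has its median at -7.4 kcal/mol; -9.0 kcal/mol to -6.1 kcal/mol holds eight of ten; this step, one of those counted, lies under that span. For a further step of this class, take 7.4 kcal/mol off the value at B3LYP/def2-SVP, and the result estimates its reaction energy at B3LYP-D3(BJ)/def2-SVP, usually to within 1.6 kcal/mol (how far the span above reaches from its median); such a margin covers the move from one level to the other and says nothing of the error left at the second. On this step: -26.1 kcal/mol less 7.4 kcal/mol gives -33.5 kcal/mol; at B3LYP-D3(BJ)/def2-SVP the calculation gives -35.2 kcal/mol, a gap of 1.7 kcal/mol, outside the margin.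

How often such an estimate holds was counted on some computed cases of the class; for further cases it may hold less often.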